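Let us draw what the two channels share. Both have the same two reactants on the board. One is `[CH3:2][C:1]([CH3:6])=N`: the carbon we call C1 carries a double bond to nitrogen and two methyl groups. The other is `O[OH:3]`, two oxygens joined by a single bond, each with a hydrogen; the oxygen that reacts we call O3, and its hydrogen H3.

Here is channel 1 as drawn: `C[C:1](=N)[CH3:6].O[OH:3]>>[CH4:6].[H]/N=[C:1](/C)[O:3]O`. And here is channel 2: `C[C:1](=N)[CH3:2].O[OH:3]>>[H]/N=[C:1](\C)[O:3]O.[CH4:2]`.

Let us read the changes off the drawings. In channel 1, C6-H3 forms, C1-O3 forms, O3-H3 breaks and C6-C1 breaks. Channel 2 has the same list with C2 in the place of C6: C2-H3 forms, C1-O3 forms, O3-H3 breaks and C2-C1 breaks. Two bonds form and two break in each. The oxygen-oxygen bond is drawn on both sides, and so is the double bond to nitrogen. In the products H3 sits on a methyl carbon, and C1 has an oxygen neighbour in place of a carbon neighbour.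

Where, then, is the fork? The methyl carbon lost from C1 is C6 in one channel and C2 in the other. The small product is the same in both, `C`. The other product is `[H]/N=C(/C)OO` in channel 1 and `[H]/N=C(\C)OO` in channel 2: the same atoms with the same connections, drawn as two isomers about the carbon-nitrogen double bond.

The rest we cannot read off the board, and we put it as questions. How long is each changing bond at each saddle point? How far has each bond come there? How high is each barrier?

Take channel 1. The reacting atoms form a ring of four atoms: C1, O3, H3 and C6. The saddle point has C6-H3 at 1.34 Å and C1-O3 at 2.11 Å and O3-H3 at 1.30 Å and C6-C1 at 2.15 Å at the transition state of channel 1.

Now for how far each bond has come, and we need a word on the measure before we use it: by bond order is meant the Wiberg bond order in the IAO basis, at B3LYP-D3(BJ)/def2-SVP on the data set's geometries. On the two bonds that form: C6-H3 stands at 45% of its change in bond order at the transition state of channel 1, and C1-O3 stands at 27% of its change in bond order. On the two that break: O3-H3 stands at 61% of its change in bond order, and C6-C1 stands at 68% of its change in bond order.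

Which of the new bonds has come further in this picture? At the transition state of channel 1, C1-O3 is less advanced than C6-H3. And how do the two breaking bonds stand against C1-O3? At the transition state of channel 1, O3-H3 is further along than C1-O3, and at the transition state of channel 1, C1-O3 is less advanced than C6-C1. What about the two bonds at the methyl carbon? At the transition state of channel 1, C6-C1 is further along than C6-H3.

Now the same questions for channel 2. Here the ring of four atoms holds C1, O3, H3 and C2. Its saddle point has C2-H3 at 1.39 Å and C1-O3 at 1.80 Å and O3-H3 at 1.22 Å and C2-C1 at 2.07 Å at the transition state of channel 2. On the two bonds that form: C2-H3 stands at 36% of its change in bond order, and C1-O3 stands at 45% of its change in bond order. On the two that break: O3-H3 stands at 54% of its change in bond order, and C2-C1 stands at 61% of its change in bond order.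

Where does each saddle point sit between the two sides? The transition state is central in both channels.

It is time for energies, and we fix the convention before any goes on the board: unless something else is named, an energy here is an electronic energy at B3LYP-D3/TZVP in the gas phase, and a barrier is counted from the separate reactants, each as the data set optimised it on its own. The energies are the RGD1 data set's own, at B3LYP-D3/TZVP; the set assigned each saddle point to its reaction with a trained classifier and reports no path followed from any of them at a DFT level; bond orders and charges are ours, at B3LYP-D3(BJ)/def2-SVP on the data set's geometries.

We compare the two sides of each channel: the reaction energy in electronic energy at B3LYP-D3/TZVP in the gas phase (between the molecules of the two sides, each as the data set optimised it on its own) on channel 1, -11.9 kcal/mol, and that on channel 2, -11.9 kcal/mol, are about the same. How high are the barriers? From channel 1 to channel 2 the barrier in electronic energy at B3LYP-D3/TZVP in the gas phase (above the separate reactants, each as the data set optimised it on its own) goes up by 6.5 kcal/mol, from 69.2 kcal/mol to 75.7 kcal/mol. No winner is named among these channels: the data set holds further channels from this reactant that are not told here.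

In what do the two saddle points differ? We take the new bond at C1: C1-O3 at the transition state of channel 2, 1.80 Å, is shorter than that bond at the transition state of channel 1, 2.11 Å, and the share of its change in bond order that C1-O3 has made at the transition state of channel 2, 45%, is larger than that at the transition state of channel 1, 27%. Then we take the breaking bond at O3: O3-H3 at the transition state of channel 1, 1.30 Å, is longer than that bond at the transition state of channel 2, 1.22 Å, and the share of its change in bond order that O3-H3 has made at the transition state of channel 2, 54%, is smaller than that at the transition state of channel 1, 61%.

Does the C1-O3 distance at the transition state go along with the barrier in this pair?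

In this pair the lower barrier in electronic energy at B3LYP-D3/TZVP in the gas phase goes with the longer C1-O3 distance at the transition state.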